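What does "the barrier" of the step `FC(F)(F)c1cccc(-c2cc[c:9]3c(c2)[c:1]([C:8](=[O:7])[O-:2])[n:4][o:3]3)c1>>[O:7]=[C:8]=[O:2].FC(F)(F)c1cccc(-c2cc[c:9]([O-:3])c([C:1]#[N:4])c2)c1` amount to, and which numbers can be quoted for it?

Two bonds have to break, C8-C1 and N4-O3, and in the drawing no new bond joins two atoms that were apart. C8 is the carboxylate carbon attached to C1 of the five-membered ring, and that ring holds C1, N4, O3, C9 and one further carbon shared with the benzene ring. With C8-C1 gone, the carboxylate group leaves as `[O:7]=[C:8]=[O:2]`, and O2-C8 rises to a double bond. With N4-O3 gone, the five-membered ring is open, C1-N4 ends as the triple bond of a cyano group, and O3 stays on C9. The formal negative charge stands on O2 in the reactant and on O3 in the product. As drawn, from left to right, this step is a Kemp decarboxylation, in which a 1,2-benzisoxazole-3-carboxylate loses carbon dioxide as the N-O bond breaks, drawn as one step.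

How high is the saddle point between these structures, from which starting point is that height taken, and how far does it depend on the level of theory?

For the energies, unless something else is named, an energy here is an electronic energy at ωB97M-V/def2-TZVP on geometries from B3LYP-D3(BJ)/ma-def2-SVP (with p functions on hydrogen) in a conductor-like polarizable continuum model of acetonitrile and a barrier is counted from the reactant at its lowest located minimum; the geometries were optimised in that medium too. The calculation gives a 28.0 kcal/mol barrier above the reactant at its lowest located minimum, in electronic energy at ωB97M-V/def2-TZVP//B3LYP-D3(BJ)/ma-def2-SVP (with p functions on hydrogen) in a conductor-like polarizable continuum model of acetonitrile.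

The left side of the reaction holds one anion, so the count starts from one species. A second starting point is the minimum at the reactant end of the path, and the calculation has a 28.0 kcal/mol barrier above the minimum at the reactant end of the path, in electronic energy at ωB97M-V/def2-TZVP//B3LYP-D3(BJ)/ma-def2-SVP (with p functions on hydrogen) in a conductor-like polarizable continuum model of acetonitrile.

Now the level of theory, with the geometries kept. One set of structures, the saddle point and the minima on both sides as optimised at B3LYP-D3(BJ)/ma-def2-SVP (with p functions on hydrogen), gives a barrier in electronic energy above the reactant at its lowest located minimum in a conductor-like polarizable continuum model of acetonitrile of 20.0 kcal/mol at B3LYP-D3(BJ)/ma-def2-SVP (with p functions on hydrogen), 17.0 kcal/mol at B3LYP-D3(BJ)/def2-TZVP, 24.0 kcal/mol at PBE0-D3(BJ)/def2-TZVP, 26.6 kcal/mol at ωB97X-D/def2-TZVP and 28.0 kcal/mol at ωB97M-V/def2-TZVP.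

Where does the step lead? The path ends at the anion `N#Cc1cc(-c2cccc(C(F)(F)F)c2)ccc1[O-]` and carbon dioxide. The step has a reaction energy of -25.2 kcal/mol between the minima at the two ends of the path, in electronic energy at ωB97M-V/def2-TZVP//B3LYP-D3(BJ)/ma-def2-SVP (with p functions on hydrogen) in a conductor-like polarizable continuum model of acetonitrile. The geometry's own level gives a reaction energy of -24.3 kcal/mol between the minima at the two ends of the path, in electronic energy at B3LYP-D3(BJ)/ma-def2-SVP (with p functions on hydrogen) in a conductor-like polarizable continuum model of acetonitrile.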